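The bond to be made in `C/[C:8](=[N:9]\N)[C:2](N)=[C:4]=N>>[H]/N=[C:4]1/[N:9](N)[C:8](C)=[C:2]1N` is N9-C4, and the bonds whose order changes are C2-C4, C8-C2 and C8-N9. What is called its class here: steps of two public data sets, computed anew, whose bonds form, break and change in order between the same elements and in the same pattern as this one's. The reactant is an open chain of four atoms, N9, C8, C2 and C4, in that sequence, with a further nitrogen at each end. At one end, N9 is doubly bonded to C8 and carries an amino group through a nitrogen-nitrogen single bond: this part of the molecule is a hydrazone. C8 carries a methyl group and is joined to C2 by a single bond. C2 carries another amino group and is doubly bonded to C4. C4 has another double bond, to a terminal nitrogen bearing one hydrogen, so the other end of the chain is a ketenimine. As drawn, the amino group on N9 and the methyl group on C8 stand on the same side of the C8-N9 double bond. No bond breaks in this step, no hydrogen changes its atom, and no atom enters or leaves: reactant and product are isomers. The new N9-C4 bond joins the two ends of the chain and closes a four-membered ring of N9, C8, C2 and C4. In that ring C8-N9 and C2-C4 are single bonds and C8-C2 is a double bond. N9 now bears three single bonds, to C8, to C4 and to its amino group. C4 stands between N9 and C2 and holds its double bond to the terminal nitrogen, an imine nitrogen outside the ring. The methyl group on C8 and the amino group on C2 now sit on the two carbons of the ring's double bond. Electronic energies in the gas phase, barriers from the minimum at the reactant end of the path; both levels on geometries from B3LYP-D3(BJ)/def2-SVP. This step's barrier reads 23.6 kcal/mol at M06-2X/def2-TZVP and 22.0 kcal/mol at ωB97M-V/def2-TZVP, a move by -1.6 kcal/mol. Over 261 steps of the class, computed alike, that change has a median of -1.6 kcal/mol; its middle eight tenths run from -2.2 kcal/mol to -1.2 kcal/mol: this step lies inside that span. The barrier at M06-2X/def2-TZVP with the class's median added came within 0.6 kcal/mol of the barrier at ωB97M-V/def2-TZVP in eight of ten or more of these steps: allow for as much on a next step of the class. For this step too the sum came within the allowance: 22.0 kcal/mol, 0.0 kcal/mol from its barrier at ωB97M-V/def2-TZVP; taken as it is, the barrier at M06-2X/def2-TZVP misses that at ωB97M-V/def2-TZVP by 1.6 kcal/mol; this step is one of the 261 steps counted.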